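I start from what is drawn: `Brc1ccc([S@+:2]([CH2-:9])[CH2:4][CH3:1])cc1>>Brc1ccc([S:2][CH3:9])cc1.[CH2:4]=[CH2:1]`. The forecaster reasoned that the ylide carbon C9 would reach across S2 and take H1 from C1. The forecaster pictured the electrons of H1-C1 passing into a double bond between C1 and C4. C4-S2 should break in the same motion, which would leave sulfur neutral.

I check the drawing for myself. C9 is a carbanion carbon bonded to S2. S2 carries the positive charge and also holds the aryl ring and the ethyl group. C4 is the ethyl carbon on sulfur; C1 is the end carbon of that group and carries H1. H1-C9 forms. H1-C1 breaks, C4-S2 breaks, and C1-C4 rises to a double bond. Two molecules leave: the sulfide `CSc1ccc(Br)cc1` and the alkene `C=C`.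

As drawn, from left to right, this step is an alpha',beta elimination of a free sulfonium ylide over five centres, the ylide carbon taking the beta hydrogen, giving an alkene and a sulfide.

How high should the barrier be? The forecaster reasoned that the ylide was a high-energy species and that the two neutral products were stable. The forecaster expected a strongly exothermic step. A hydrogen moving between two carbons should keep the barrier from being trivial. The forecaster argued that the bromoaryl group would stabilise the ylide a little and raise the barrier modestly. The forecaster inferred a figure for the barrier from those points.

What would the transition state look like? The forecaster expected the proton transfer to lead and the carbon-sulfur cleavage to lag. H1 should stand between C1 and C9, with H1-C1 clearly stretched. C4-S2 should be lengthened but unbroken, because double-bond character between C1 and C4 would appear only once the proton had moved substantially. The forecaster judged the transition state central after weighing the leading transfer against the lagging cleavage.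

Now I go to the calculation, and I take the energy. Unless something else is named, barriers are counted from the minimum at the reactant end of the path and given in electronic energy, in the gas phase, at ωB97M-V/def2-TZVP//B3LYP-D3(BJ)/def2-SVP. For this step the calculation gives a barrier that comes to 20.5 kcal/mol above the minimum at the reactant end of the path, in electronic energy at ωB97M-V/def2-TZVP//B3LYP-D3(BJ)/def2-SVP in the gas phase. The blind forecast of 22.0 kcal/mol for the barrier in electronic energy above the minimum at the reactant end of the path at ωB97M-V/def2-TZVP//B3LYP-D3(BJ)/def2-SVP in the gas phase lies 1.5 kcal/mol over the calculated value and counts as a hit. The whole step comes with a -29.9 kcal/mol reaction energy between the minima at the two ends of the path, in electronic energy at ωB97M-V/def2-TZVP//B3LYP-D3(BJ)/def2-SVP in the gas phase.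

I commit to the bonds now, one at a time, and I begin with the hydrogen on C1. The computed path starts from an H1-C1 distance of 1.10 Å at the reactant end of the path and arrives at an H1-C1 distance of 1.21 Å at the transition state. The forecast of 1.35 Å for H1-C1 is 0.14 Å longer than the calculated value.

The receiving carbon is next. The optimised saddle has an H1-C9 distance of 1.73 Å, and the path ends with an H1-C9 distance of 1.10 Å at the product end of the path. H1-C9 at the transition state, 1.73 Å, is longer than H1-C1, 1.21 Å.

Now the bond to sulfur. Its computed values run from a C4-S2 distance of 1.86 Å at the reactant end of the path to a C4-S2 distance of 2.30 Å at the transition state. The forecast of 2.25 Å for C4-S2 is 0.05 Å shorter than the calculated value and counts as a hit.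

The distances are settled for me, and I move on to bond orders and charges. The bond orders are of Wiberg's kind, in the IAO basis and the charges are IAO charges, at B3LYP-D3(BJ)/def2-SVP. At the transition state I have a bond order of 0.26 for H1-C9 at the transition state, a bond order of 0.70 for H1-C1 and a bond order of 0.45 for C4-S2. The carbon pair of the alkene carries a bond order of 1.25 for C1-C4. The bond order of C4-S2 at the transition state, 0.45, is smaller than that of H1-C1, 0.70.

Two atoms of the ylide deserve a charge check. At sulfur I note 0.75 e on S2 at the reactant end of the path, and then 0.50 e on S2 at the transition state. At the ylide carbon I note -0.82 e on C9 at the reactant end of the path, and then -0.65 e on C9 at the transition state.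

How far has each bond come? For the two bonds to the migrating atom, H1-C9 has made 27% of its change in bond order, and H1-C1 has made 27% of its change in bond order. For the bond to sulfur, C4-S2 has made 48% of its change in bond order. Set side by side, at the transition state, C4-S2 is further along than H1-C1. The forecast that the proton transfer would lead and the carbon-sulfur cleavage would lag does not hold. The calculation also reports a synchronicity of 0.79 at the transition state. The path runs in one stage. On average the three forming and breaking bonds stand at 34% of their change in bond order at the transition state. The blind forecast that the transition state would be central does not hold: this is an early transition state.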